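`C[C:5](N)=[CH2:1].C/[N:2]=[CH:4]\C`

Let us start with what is on the board. C5 carries an amino group and a methyl group, and a double bond joins it to the methylene end, C1. In the other molecule, C4 carries a methyl group and a hydrogen, and a double bond joins it to N2, which bears a methyl group of its own.

We write the reaction out in full: `C[C:5](N)=[CH2:1].C/[N:2]=[CH:4]\C>>C[N:2]1[C@@:5](C)(N)[CH2:1][C@@H:4]1C`. The drawn product holds a four-membered ring. Two bonds form, C4-C1 and N2-C5, while C5-C1 drops to a single bond and C4-N2 drops to a single bond.

What might we make of this from the drawing alone? The forecaster reasoned that the amino group on C5 would push electron density onto C1. It reasoned that C1 would then attack the electrophilic C4. That attack should build positive character on C5 and negative character on N2, with N2 set up to swing onto C5. The forecaster expected C4-C1 to change before N2-C5. From the structures one would expect a path in two stages. The forecaster judged that the transition state would be central. The forecaster argued that the push-pull polarity would lower the cost of the first bond, and it guessed a barrier to suit.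

Now we turn to the calculation: what follows is electronic energy at B3LYP-D3(BJ)/def2-SVP in the gas phase wherever nothing else is named, with each barrier counted from the complex of the two partners. The bond orders are of Wiberg's kind, in the IAO basis.

Two pairs of atoms carry the story from here, C4 with C1 and N2 with C5, so we keep both on the board. 24% into the stretch of the path in which the bonds change, the electronic energy at B3LYP-D3(BJ)/def2-SVP in the gas phase stands at 43.0 kcal/mol above the complex of the two partners; C4-C1 is 1.98 Å long (bond order 0.31), N2-C5 is 2.58 Å long (0.07).

How high is the saddle point? At the saddle point the calculation gives a 53.5 kcal/mol barrier in electronic energy above the complex of the two partners at B3LYP-D3(BJ)/def2-SVP in the gas phase, and beside it we set a 52.5 kcal/mol barrier in electronic energy above the complex of the two partners at ωB97M-V/def2-TZVP//B3LYP-D3(BJ)/def2-SVP in the gas phase. The blind forecast of 28.0 kcal/mol for the barrier in electronic energy above the complex of the two partners at B3LYP-D3(BJ)/def2-SVP in the gas phase came out 25.5 kcal/mol too low.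

Where does the transition state lie? The transition state lies at 37% of the stretch of the path in which the bonds change. As for its position, the blind forecast that the transition state would be central does not hold: judged by how far the bond changes have come, the transition state is early.

Do C4-C1 and N2-C5 change together or one after the other? C4-C1 is half changed at 33% of the stretch of the path in which the bonds change, and N2-C5 is half changed at 55% of that stretch. On the sequence of the two bonds, the blind forecast that C4-C1 would change before N2-C5 along the path has the numbers leaning its way: they put C4-C1 ahead, though not by enough on every measure for a firm call. The forecast that the path would run in two stages does not hold: the path runs in one stage.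

We go back to the same two pairs, C4 with C1 and N2 with C5, further along the path. 74% into the stretch of the path in which the bonds change, the electronic energy at B3LYP-D3(BJ)/def2-SVP in the gas phase stands at 26.5 kcal/mol above the complex of the two partners; C4-C1 is 1.53 Å long (bond order 0.99), N2-C5 is 2.03 Å long (0.64).

Mind you, the point at 74% of that stretch is not the path's end: its energy stands 33.4 kcal/mol above the minimum at the product end of the path. We close on a reaction energy in electronic energy between the minima at the two ends of the path at B3LYP-D3(BJ)/def2-SVP in the gas phase that comes to -6.9 kcal/mol.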